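`Clc1ccccc1[C:9]#[N+:4][O-:1].C[C:6]#[CH:5]>>C[c:6]1[c:9](-c2ccccc2Cl)[n:4][o:1][cH:5]1`

`Clc1ccccc1[C:9]#[N+:4][O-:1].FC(F)(F)[C:6]#[CH:5]>>FC(F)(F)[c:6]1[c:9](-c2ccccc2Cl)[n:4][o:1][cH:5]1`

As drawn, from left to right, either reaction is a 1,3-dipolar cycloaddition of a nitrile oxide to an alkyne.

Same in both: the nitrile oxide, a chain C9, N4, O1 with a benzene ring on C9. That ring has a chlorine on the carbon next to the one bonded to C9. C9-N4 is drawn as a triple bond, with a formal plus on N4 and a formal minus on O1. The partner in both is an alkyne, with C6 triple-bonded to C5, and C5 is the end carbon, with a hydrogen on it.

The bond changes are the same in both too. Two bonds form: C9-C6 and O1-C5. As drawn, no bond breaks. The three atoms of the chain and the two alkyne carbons close into a ring of five atoms.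

The one change is the group on C6. The methyl member has a methyl group there, which makes its alkyne propyne. The trifluoromethyl member has a trifluoromethyl group there: three fluorines on the one carbon attached to C6. In both, the group stands directly on an atom that takes part in a new bond, C9-C6. The chlorophenyl ring stands on the other end of that bond.

The products are neutral isoxazoles, with the ring running O1, N4, C9, C6, C5. C9 carries the chlorophenyl ring, C6 the methyl or trifluoromethyl group, and C5 its hydrogen.

All barriers here are electronic energies in the gas phase; two barriers that lie 1.0 kcal/mol or less apart count as too close to call; one set of geometries, from B3LYP-D3(BJ)/def2-SVP, serves both levels; a barrier means, for both members, the height above the separated molecules.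

At M06-2X/def2-TZVP the barrier is 19.8 kcal/mol for the methyl member and 14.1 kcal/mol for the trifluoromethyl member: the trifluoromethyl member has the lower barrier, by 5.7 kcal/mol.

The methyl member comes to a barrier of 16.3 kcal/mol at ωB97M-V/def2-TZVP, the trifluoromethyl member to one of 10.5 kcal/mol, a gap of 5.8 kcal/mol with the trifluoromethyl member as the lower.

The methyl member's barrier moves by -3.5 kcal/mol from M06-2X/def2-TZVP to ωB97M-V/def2-TZVP, the trifluoromethyl member's by -3.6 kcal/mol; the gap between the two, counted as the trifluoromethyl member's barrier less the methyl member's, changes from -5.7 kcal/mol to -5.8 kcal/mol, by 0.1 kcal/mol.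

With 245 pairs of 172 reactions of this class counted, 3.1 kcal/mol is the median size of a barrier's move and 0.2 kcal/mol that of a gap's; eight of ten gaps move by 0.5 kcal/mol or less; where the gap is called at M06-2X/def2-TZVP, in 122 pairs, the order holds at ωB97M-V/def2-TZVP in 112, turns in none and is too close to call in 10; this pair is among those counted.

As for a further pair of this class, take the gap at M06-2X/def2-TZVP as the estimate of the gap at ωB97M-V/def2-TZVP, usually to within 0.5 kcal/mol; a single barrier is another matter: its median move, 3.1 kcal/mol, is at least twice the gap's, 0.2 kcal/mol; how true either level is lies outside these numbers.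

Here the gap moves by 0.1 kcal/mol, which is within the allowance of 0.5 kcal/mol; the order of the two holds, with the trifluoromethyl member the lower at M06-2X/def2-TZVP as at ωB97M-V/def2-TZVP.

How often such an estimate holds was counted on some computed cases of the class; for further cases it may hold less often.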